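`CC(=O)CCCC(C)(C)[C:4](CCC(C)=O)=[O:5].[RuH:1]<-1<-2<-3<-4<-5<-6(<-[cH]7[cH]5[cH]1[cH]2[cH]3[cH]74)[O]CC[NH:3]6C`

Much stays the same on both sides of this step: the ring on the metal, the chelate with the methyl group on N3, and the carbon frame of the triketone with its two outer ketone groups. The partners, a ruthenium hydride and a triketone, appear here: `CC(=O)CCCC(C)(C)[C:4](CCC(C)=O)=[O:5].[RuH:1]<-1<-2<-3<-4<-5<-6(<-[cH]7[cH]5[cH]1[cH]2[cH]3[cH]74)[O]CC[NH:3]6C>>CC(=O)CCCC(C)(C)[C@H:4](CCC(C)=O)[OH:5].[Ru:1]<-1<-2<-3<-4<-56([O]CC[N:3]6C)<-[cH]6[cH]5[cH]4[cH]3[cH]2[cH]16`

In kind, the step is a transfer of two hydrogens, one from ruthenium and one from nitrogen, to a carbonyl group. By the drawing, C4-H1 and O5-H3 form, and Ru1-H1 and N3-H3 break. The ligands on Ru1 at the start include benzene and an amino alkoxide. OrbMol v2 (a neural network potential) supplied the geometries and energies. Ruthenium Ru1 holds H1, and its chelate reaches the metal through an oxygen and through nitrogen N3, which carries H3. The carbonyl carbon C4 bears a fully substituted carbon on one side and a chain ending in a methyl ketone on the other. The two drawn molecules lie together as one complex at the start and at the end.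

The forecaster saw the structures, the type of step, the method and a remark on the start, and no number. The forecaster reasoned that the electron-rich ring and the alkoxide pushed the hydride on Ru1 strongly, while the proton on N3 was moderately acidic, and it judged that both would move in one concerted, outer-sphere step, with the hydride leading and the proton staying nearer N3 at the saddle. It took the start for a hydrogen-bonded complex between N3-H3 and O5, and it reasoned that the barrier was counted from a stabilised minimum, with no entropy of a free ketone to pay. It judged that the fully substituted carbon beside C4 crowded the approach to the ring and to the methyl on N3, and that an alkyl ketone was a weak hydride acceptor, and it raised its figure for a simple ketone accordingly. It expected dispersion contacts of the pendant ketone arms to largely cancel between the two ends. The forecaster reasoned that turning a carbonyl into an alcohol was favourable and that the amido fragment gained from nitrogen and alkoxide donation and from a hydrogen bond with the new hydroxyl, but it judged that losing the metal hydride and the crowding at C4 outweighed this, leaving the step slightly uphill. It expected a somewhat late saddle as a result, with Ru1-H1 only moderately stretched.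

The top of the barrier comes first. At the top of the barrier C4-H1 stands at 1.19 Å, and Ru1-H1 comes to 2.04 Å at the top of the barrier. N3-H3 comes to 1.16 Å at the top of the barrier, and O5-H3 is 1.38 Å at the top of the barrier. These distances trace the ring of Ru1, H1, C4, O5, H3 and N3. At the transition state the hydride lies nearer to carbon than to the metal but still bridges both, and the proton is on the move. At the top of the barrier O5-C4 stands at 1.34 Å, and at the top of the barrier Ru1-N3 stands at 2.11 Å. The angle Ru1-H1-C4 measures 150° at the top of the barrier, and the angle N3-H3-O5 measures 171° at the top of the barrier. No bond lengths are given for the start and the end, as too few were checked. The path runs through to the alcohol, and it is less sure that no ion pair, with the hydride alone moved, lies on the way behind a saddle point of its own.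

OrbMol v2 aims to copy ωB97M-V/def2-TZVPD; a small network taught at that level on like steps corrected its electronic energies. Zero-point energy is missing from the electronic energies, and a hydrogen moves in this step. Barriers count from the first minimum, in gas-phase electronic energy. This step has a barrier that comes to 13.3 kcal/mol. The start is one located arrangement of the partners, in one conformer, which need not be the lowest. The second minimum sits 2.1 kcal/mol above the first, and the same profile holds an activation barrier of 11.2 kcal/mol for the way back.

The forecast now stands beside these results. The guess for C4-H1 in the transition state, 1.55 Å, came out 0.36 Å too long, and for Ru1-H1 at the transition state the forecast stood at 1.74 Å, 0.30 Å too short. On the barrier the forecaster gave 12.0 kcal/mol, which is 1.3 kcal/mol too low, and the guess for end minus start, 4.0 kcal/mol, was 1.9 kcal/mol too high.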